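The first thought on seeing `C[C:2]1(C)[CH:6]=[CH:9][CH:3]=[C:5](C2CC2)[S:8]1>>C[C:2](C)=[CH:6]/[CH:9]=[CH:3]\[C:5](C1CC1)=[S:8]` goes to the six-membered ring that holds sulfur. S8 is joined to C5 and to C2. C2 carries two methyl groups, and C5 carries a cyclopropyl group. Inside the ring the double bonds lie at C6-C9 and C3-C5. On the other side of the arrow S8-C2 is gone, S8-C5 is drawn double, and the open chain has its double bonds at C2-C6 and C9-C3. One bond breaks, and the rest is a shifting of double bonds.

As drawn, from left to right, this step is a six-electron ring opening of a 2H-thiopyran, in which the bond from sulfur to the saturated ring carbon breaks, to an open-chain thiocarbonyl compound with a cis middle double bond.

What can somebody say about this step who has only these drawings? The forecaster reasoned that a long, soft sulfur-carbon bond would cost little to stretch. It thought that the two methyl groups on C2 would weaken that bond further. The cyclopropyl group on C5 should donate to the forming thiocarbonyl group. The forecaster assumed that this thiocarbonyl group would be a weak one, and that the open chain would lie close to the reactant in energy. The forecaster concluded that the long, soft bond should keep the barrier down. It pictured the breaking bond stretched and the new double bonds only partly developed, and it judged that the transition state would be central. The forecaster guessed a figure for the barrier and a figure for the stretched S8-C2 distance.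

A sceptic begins with the simplest matter. Does the path pass through a true saddle point? The optimised structure has a single imaginary frequency of 289i cm-1.

Next, what distance separates the two atoms of the breaking bond? The calculation has an S8-C2 distance of 1.86 Å at the reactant end of the path and an S8-C2 distance of 2.59 Å at the transition state. The forecast of 2.40 Å for S8-C2 is 0.19 Å shorter than the calculated value.

A distance says nothing on cost, and any cost needs a stated footing. Barriers are counted from the reactant at its lowest located minimum; unless something else is named they are given in electronic energy, in the gas phase, at ωB97M-V/def2-TZVP//B3LYP-D3(BJ)/def2-SVP.

How does the open chain stand against the ring? Between the two sides the calculation places a 16.9 kcal/mol reaction energy in electronic energy between the separate, relaxed molecules of the two sides at ωB97M-V/def2-TZVP//B3LYP-D3(BJ)/def2-SVP in the gas phase. At this level the open chain lies further above the ring in energy than the forecaster assumed.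

And what does the climb to the saddle point itself cost? The climb comes out as a barrier in electronic energy above the reactant at its lowest located minimum at ωB97M-V/def2-TZVP//B3LYP-D3(BJ)/def2-SVP in the gas phase that comes to 30.5 kcal/mol. The blind forecast of 26.0 kcal/mol for the barrier in electronic energy above the reactant at its lowest located minimum at ωB97M-V/def2-TZVP//B3LYP-D3(BJ)/def2-SVP in the gas phase lies 4.5 kcal/mol under the calculated value.

One question remains: where on the path does the saddle point stand? An answer needs bond orders and charges, and both terms need a definition. The bond orders are of Wiberg's kind, in the IAO basis and the charges are IAO charges, at B3LYP-D3(BJ)/def2-SVP.

Where does the charge sit on the two atoms that part? Sulfur has a charge of 0.12 e on S8 at the reactant end of the path and then a charge of -0.13 e on S8 at the transition state. The carbon has a charge of 0.00 e on C2 at the reactant end of the path and then a charge of 0.13 e on C2 at the transition state.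

And what of the bonds themselves? What remains of the breaking one is a bond order of 0.30 for S8-C2. The three bonds drawn double in the open chain stand at a bond order of 1.45 for S8-C5, a bond order of 1.43 for C2-C6 and a bond order of 1.44 for C9-C3. The two bonds drawn double in the ring stand at a bond order of 1.38 for C6-C9 and a bond order of 1.34 for C3-C5.

Do these changes come in separate phases? Along the path the bonds change in one stage. How much of its change has the breaking bond made by the saddle point? S8-C2 has made 71% of its change in bond order at the transition state. The blind forecast that the transition state would be central does not hold: the saddle point is late.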